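`CC(C)(C)[C:6]1=[CH:1][C@:2]2(C(F)(F)F)[C:3](=O)[O:8][C@H:5]1[CH:7]=[CH:11]2>>O=[C:3]=[O:8].CC(C)(C)[c:6]1[cH:5][cH:7][cH:11][c:2](C(F)(F)F)[cH:1]1`

`O=[C:3]1[O:8][C@H:5]2[CH:7]=[CH:11][C@:2]1(C(F)(F)F)[CH:1]=[C:6]2c1ncco1>>O=[C:3]=[O:8].FC(F)(F)[c:2]1[cH:11][cH:7][cH:5][c:6](-c2ncco2)[cH:1]1`

The two reactions shown share their class: either one, taken from left to right as drawn, is a retro-Diels-Alder loss of carbon dioxide from the bicyclic adduct of a 2-pyrone and an alkyne.

The tert-butyl member and the oxazol-2-yl member share the whole drawn change. The left-hand side of each is one bicyclic molecule with bridgeheads C2 and C5. Three bridges join them: C1 and C6 with a double bond between them, C7 and C11 with a double bond between them, and the ester bridge, where C3 carries the carbonyl oxygen and O8 closes onto C5. C2 also bears the trifluoromethyl group. The right-hand side of each is two molecules: carbon dioxide, made of C3, O8 and the carbonyl oxygen, and a benzene ring made of C1, C2, C11, C7, C5 and C6.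

Two bonds break: C2-C3 and C5-O8. No bond forms between atoms that are unconnected on the left. C3-O8 rises to a double bond. C2-C11, C2-C1, C5-C7 and C5-C6, single on the left, gain double-bond character. C11-C7 and C1-C6, drawn double on the left, are bonds of the benzene ring on the right.

The one changed group stands on C6: tert-butyl in the tert-butyl member, oxazol-2-yl in the oxazol-2-yl member. On the left, C6 is joined directly to C5, one end of the breaking C5-O8, and no bond of C6 breaks. C1 links C6 to C2, one end of the breaking C2-C3. On the right, the group is a substituent on ring atom C6, with C1 between C6 and C2.

Reaction energies are ranked with their signs, the more negative being the lower, and not ranked at 1.0 kcal/mol or less apart; reactants and products keep the structures optimised at B3LYP-D3(BJ)/def2-SVP, at whichever level their energy is computed; what is compared throughout is the electronic reaction energy in the gas phase; one definition serves both members: right-hand side less left-hand side, taken between the separate, relaxed molecules of the two sides.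

At M06-2X/def2-TZVP the tert-butyl member shows a reaction energy of -45.3 kcal/mol, the oxazol-2-yl member one of -48.0 kcal/mol: the oxazol-2-yl member is lower in reaction energy by 2.7 kcal/mol.

The tert-butyl member has a reaction energy of -42.8 kcal/mol at ωB97M-V/def2-TZVP, the oxazol-2-yl member one of -45.5 kcal/mol; the difference comes to 2.7 kcal/mol, and the lower value belongs to the oxazol-2-yl member.

Run the oxazol-2-yl member's reaction forwards and the tert-butyl member's backwards, on paper: the energy of that exchange is the oxazol-2-yl member's reaction energy less the tert-butyl member's.

The shifts from M06-2X/def2-TZVP to ωB97M-V/def2-TZVP are +2.5 kcal/mol (the tert-butyl member) and +2.5 kcal/mol (the oxazol-2-yl member); the difference is -2.7 kcal/mol both times: unchanged to the tenth.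

For 326 pairs from 245 reactions of the class, by size, reaction energies shift by 2.7 kcal/mol in the median and differences change by 0.2 kcal/mol; eight in ten differences change by no more than 0.3 kcal/mol; of 242 pairs with a lower member at M06-2X/def2-TZVP, that member is still the lower at ωB97M-V/def2-TZVP in 228, the other one in none, and the call is too close in 14; this pair is part of that count.

For a pair of the class that was not counted, estimate the difference at ωB97M-V/def2-TZVP by the one at M06-2X/def2-TZVP; eight times out of ten the two lie within 0.3 kcal/mol; the lower member stays the lower in 228 of 242 pairs that can be ranked; the 0.2 kcal/mol of a difference compares with 2.7 kcal/mol for a reaction energy on its own: at least double; the 0.3 kcal/mol reflects how the differences scatter, not how accurate either level is.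

In this pair the difference is the same to the tenth at both settings, within the rule's 0.3 kcal/mol; the ranking is the same both times: the oxazol-2-yl member lies lower at M06-2X/def2-TZVP and at ωB97M-V/def2-TZVP.

How often such an estimate holds was counted on some computed cases of the class; for further cases it may hold less often.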